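In the reaction as drawn, `C[S@@:9](=O)[O:8][CH2:4][C:7](C(F)(F)F)=[CH2:1]>>C[S@:9](=O)([CH2:1][C:7](C(F)(F)F)=[CH2:4])=[O:8]`, a methyl group and a doubly bonded oxygen sit on S9, a trifluoromethyl group sits on C7, and the two methylene carbons C4 and C1 flank C7. As drawn, from left to right, this step is a [2,3] rearrangement of an allyl sulfinate to an allyl sulfone. The molecule on the left is the allyl sulfinate. Its S9 is bonded to three atoms: the methyl carbon, the doubly bonded oxygen and O8. O8 is joined by a single bond to C4, C4 is attached to C7, and C7 carries a double bond to the terminal carbon C1. The molecule on the right is the allyl sulfone, in which S9 is bonded to four atoms. The new bond on the product side is C1-S9, between carbon and sulfur. The bond that is gone is C4-O8, between carbon and oxygen. O8-S9 rises to a double bond. C7-C4 rises to a double bond, and C1-C7 drops to a single bond. In the product, C1 is a methylene carbon between S9 and C7, and C4 is the terminal carbon. The five atoms S9, O8, C4, C7 and C1 make up the ring of the transition state. Each reaction energy is taken between the reactant and the product, each at its lowest located minimum; all energies are electronic energies in the gas phase; only the level of the energy changes: the geometries are those of B3LYP-D3(BJ)/def2-SVP. This step's reaction energy is -10.2 kcal/mol at M06-2X/def2-TZVP and -12.4 kcal/mol at ωB97M-V/def2-TZVP: a shift of -2.2 kcal/mol. Within the class, over 97 counted steps, shifts run from -2.4 kcal/mol to -1.8 kcal/mol in eight cases of ten, with a median of -2.1 kcal/mol; this step, one of those counted, lies inside that span. On a further step of the class, take 2.1 kcal/mol off its reaction energy at M06-2X/def2-TZVP to estimate the one at ωB97M-V/def2-TZVP, with a margin of 0.3 kcal/mol, as far as that span reaches from the median; that margin is on the change of level alone. Applied to this step, the rule turns -10.2 kcal/mol into -12.3 kcal/mol (less 2.1 kcal/mol); at ωB97M-V/def2-TZVP the calculation gives -12.4 kcal/mol, 0.1 kcal/mol away, inside the margin.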